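`Fc1c(F)c(F)c([C:3]#[N+:4][S-:2])c(F)c1F.FC(F)(F)[C:1]#[CH:9]>>Fc1c(F)c(F)c(-[c:3]2[n:4][s:2][cH:9][c:1]2C(F)(F)F)c(F)c1F`

`Fc1ccccc1[C:3]#[N+:4][S-:2].FC(F)(F)[C:1]#[CH:9]>>Fc1ccccc1-[c:3]1[n:4][s:2][cH:9][c:1]1C(F)(F)F`

Taken from left to right as drawn, the one reaction is a 1,3-dipolar cycloaddition of a nitrile sulfide to an alkyne and so is the other.

The single change between the two structures is the aryl group on C3: the pentafluorophenyl member carries a benzene ring with fluorine on all five positions open to substitution, and the 2-fluorophenyl member carries a benzene ring with one fluorine, on a ring carbon adjacent to the carbon attached to C3. Each left-hand side holds two separate molecules. One is the nitrile sulfide, a chain of C3, N4 and S2 with a triple bond between C3 and N4, a formal positive charge on N4 and a formal negative charge on S2. The other, the same in both members, is an alkyne with a triple bond between C1 and C9, a trifluoromethyl group on C1 and hydrogen on C9. Each right-hand side is a single molecule built on a five-membered ring of one nitrogen, one sulfur and three carbons. Two bonds stand there that the left-hand side lacks: C3-C1 and S2-C9. C3-N4 and C1-C9 are drawn double in the ring, their triple bonds gone, and the formal charges on N4 and S2 are gone as well. In both members and on both sides, the aryl group is bonded directly to C3, an atom whose bonds change, and its fluorine atoms stand further off.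

One definition serves both members: right-hand side less left-hand side, taken between the separate, relaxed molecules of the two sides; lower means further towards the negative; at 1.0 kcal/mol or less apart, two reaction energies are too close to call; gas phase and electronic energy are common to the four reaction energies; the four numbers rest on the structures optimised at B3LYP-D3(BJ)/def2-SVP.

At B3LYP/def2-SVP, -77.8 kcal/mol is computed as the reaction energy of the pentafluorophenyl member, -75.8 kcal/mol as that of the 2-fluorophenyl member: the pentafluorophenyl member is lower in reaction energy by 2.0 kcal/mol.

The reaction energies at B3LYP-D3(BJ)/def2-SVP are -86.2 kcal/mol (the pentafluorophenyl member) and -84.1 kcal/mol (the 2-fluorophenyl member): a difference of 2.1 kcal/mol, and the pentafluorophenyl member lies lower.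

Subtracting the pentafluorophenyl member's reaction energy from the 2-fluorophenyl member's gives the energy of a formal exchange: the 2-fluorophenyl member's reaction forwards, the pentafluorophenyl member's backwards.

The shifts from B3LYP/def2-SVP to B3LYP-D3(BJ)/def2-SVP are -8.4 kcal/mol (the pentafluorophenyl member) and -8.3 kcal/mol (the 2-fluorophenyl member); that takes the difference from +2.0 kcal/mol to +2.1 kcal/mol: a change of 0.1 kcal/mol.

For this class the count runs over 363 pairs, which draw on 281 reactions: the median shift of a reaction energy is 8.2 kcal/mol in size, the median change of a difference 0.3 kcal/mol; eight in ten differences change by 0.9 kcal/mol or less; ranking is possible at B3LYP/def2-SVP for 216 pairs: at B3LYP-D3(BJ)/def2-SVP the ranking comes out the same in 176, opposite in none, too close to call in 40; that count includes this pair.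

Looking ahead to the next pair of this class, estimate the difference at B3LYP-D3(BJ)/def2-SVP by the one at B3LYP/def2-SVP; eight times out of ten the two lie within 0.9 kcal/mol; in 176 of the 216 ranked pairs the lower member stays the same; for a single reaction energy the median shift is 8.2 kcal/mol, two times the difference's 0.3 kcal/mol or more; what is measured is the change of level, not the error of either level.

Carried over unchanged, this pair's difference would be off by 0.1 kcal/mol, within the 0.9 kcal/mol allowed; and the pentafluorophenyl member keeps the lower reaction energy from B3LYP/def2-SVP to B3LYP-D3(BJ)/def2-SVP.

How often such an estimate holds was counted on some computed cases of the class; for further cases it may hold less often.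

On the same geometries the more reliable ωB97M-V/def2-TZVP gives reaction energies of -95.2 kcal/mol for the pentafluorophenyl member and -91.6 kcal/mol for the 2-fluorophenyl member.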